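What can be read off the drawing before any number is asked for? The reactant `C[N:6]1[NH:7][CH:8](O)[CH2:1][CH:5]1N` is a saturated ring made of N6, N7, C8, C1 and C5. N6 bears a methyl group, N7 a hydrogen, C8 a hydroxyl group and C5 an amino group, while C1 is a plain methylene carbon. On the product side stand `C/[N:6]=[NH+:7]/[CH-:8]O` and `N[CH:5]=[CH2:1]`. C8-C1 breaks and C5-N6 breaks. C5-C1 rises to a double bond, and N6-N7 rises to a double bond. In the drawn product N7 has a formal positive charge and C8 a formal negative one.

Which of the two breaking bonds would one expect to have changed further at the saddle point? The forecaster reasoned that stretching C5-N6 puts positive character on C5, where the amino group should support it. It reasoned that the negative character left on N6 could spread to N7 and toward C8, but it was mistaken about N7, the formally positive middle atom of the forming dipole, whose ends share the negative charge. The forecaster argued that stretching C8-C1 would load negative character onto C1, which it thought nothing supports. It therefore expected C5-N6 to be further along and also the more stretched of the two. The forecaster thought that trading a saturated ring for a charge-separated fragment and an alkene should cost energy, and that the barrier should lie above that cost.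

Bond orders (Wiberg, IAO basis) and IAO charges are ours, at B3LYP-D3(BJ)/def2-SVP on the geometries of the RGD1 data set. The saddle point and the energies are that set's own: electronic energies at B3LYP-D3/TZVP in the gas phase, each side as the set optimised it, each molecule on its own. The set assigned the saddle point to this reaction with a trained classifier, and it reports no path followed from it at a DFT level.

How far apart are the atoms of the breaking bonds? The optimised saddle point shows 2.27 Å for C8-C1 and 2.39 Å for C5-N6 at the transition state. For the carbon-carbon distance, the forecast of 2.05 Å for C8-C1 came out 0.22 Å too short. The forecast of 2.25 Å for C5-N6 came out 0.14 Å too short, which counts as a hit.

What do the bond orders say about each bond's share of its change? C8-C1 has made 68% of its change in bond order, and C5-N6 has made 74% of its change in bond order. On the comparison of these two shares: the blind forecast that C5-N6 would be further along than C8-C1 at the transition state has the numbers leaning in its favour, as they put C5-N6 ahead, though not by enough on every measure for a firm call. Where does that place the saddle point between the two sides? On average the two breaking bonds stand at 71% of their change in bond order at the transition state, and the saddle point is late. The bond of the new alkene has a bond order of 1.54 for C5-C1 at the transition state.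

How high is the climb? The calculation finds a barrier above the reactant that comes to 54.2 kcal/mol. As to that height, the blind forecast of 40.0 kcal/mol for the barrier came out 14.2 kcal/mol too low. How do the two sides compare? Between them lies a reaction energy of 51.6 kcal/mol. What remains for the way back is a reverse barrier of 2.6 kcal/mol above the separate products.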